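`COC(=O)[C:1](C#N)=[N+:2]=[N-:3].CC[C:9](C)=[S:5]`

Bonds to track in this step, by label: C1-S5, N3-C9, C1-N2 and S5-C9, all read off `COC(=O)[C:1](C#N)=[N+:2]=[N-:3].CC[C:9](C)=[S:5]>>CC[C@:9]1(C)[N:3]=[N:2][C@@:1](C#N)(C(=O)OC)[S:5]1`. As drawn, from left to right, this step is a 1,3-dipolar cycloaddition of a diazo compound to a thiocarbonyl group.

The diazo compound is `COC(=O)[C:1](C#N)=[N+:2]=[N-:3]`. Its carbon C1 carries three things as drawn: an ester group, a cyano group and the double bond to N2. The ester is a methyl ester, joined to C1 through its carbonyl carbon, and the cyano group is joined through its carbon, so C1 bears no hydrogen. N2 has the formal plus charge and is double-bonded on to the end nitrogen N3, which has the formal minus charge and no substituent. The thiocarbonyl partner is `CC[C:9](C)=[S:5]`, with the sulfur S5 double-bonded to C9. C9 carries a methyl group on one side and an ethyl group on the other, so its two substituents differ.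

Three atoms of the diazo unit, C1, N2 and N3, meet two atoms of the partner, S5 and C9. The carbon C1 pairs with the sulfur, and the carbon C9 pairs with the end nitrogen. C1-S5 forms, and N3-C9 forms, in the same step. C1-N2 drops to a single bond. S5-C9 drops to a single bond.

The product `CC[C@:9]1(C)[N:3]=[N:2][C@@:1](C#N)(C(=O)OC)[S:5]1` holds a new five-membered ring of C1, N2, N3, C9 and S5, with no formal charges drawn. C1 now bears the ester group, the cyano group, S5 and N2; C9 bears the methyl group, the ethyl group, S5 and N3. Both carbons are drawn as stereocentres.

On geometries from B3LYP-D3(BJ)/def2-SVP throughout: electronic energies in the gas phase, with barriers from the separated molecules. The barrier of this step: 7.8 kcal/mol at B3LYP-D3(BJ)/def2-SVP; 12.0 kcal/mol at B3LYP-D3(BJ)/def2-TZVP; the move, +4.2 kcal/mol. Eight of ten of the 34 steps of its class computed alike show a move between +2.2 kcal/mol and +4.0 kcal/mol, with a median of +3.1 kcal/mol: this step lies over the upper end of that span. In eight of ten or more of these steps the class's median, added to the barrier at B3LYP-D3(BJ)/def2-SVP, gave the barrier at B3LYP-D3(BJ)/def2-TZVP to within 0.9 kcal/mol: on a next step of the class computed alike allow for that much. For this step the sum did not come within the allowance: 10.9 kcal/mol, 1.1 kcal/mol from its barrier at B3LYP-D3(BJ)/def2-TZVP; without the median added the miss is 4.2 kcal/mol; this step is itself among the 34 steps counted.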